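Start with the drawing and what sits around the reacting atoms: `CC(=O)[C:7]1=[CH:11][C@@H:1]2[C:3](=O)[O:6][C@H:2]1[C:10](Cl)=[CH:9]2>>O=[C:3]=[O:6].CC(=O)[c:7]1[cH:2][c:10](Cl)[cH:9][cH:1][cH:11]1`. The two bridgehead carbons, C1 and C2, each bear one hydrogen, and three bridges of two atoms join them. One bridge is the lactone: C1 is bonded to its carbonyl carbon C3, and C2 to its ring oxygen O6. In the second bridge, C2 is bonded to C7, which bears the acetyl group, and C1 to C11, which bears a hydrogen. In the third, C2 is bonded to C10, which bears the chlorine, and C1 to C9, which bears a hydrogen. C11-C7 and C9-C10 are the two ring double bonds.

As drawn, from left to right, this step is a retro-Diels-Alder loss of carbon dioxide from the bicyclic adduct of a 2-pyrone and an alkyne.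

Two bonds break, C1-C3 and C2-O6, and the lactone bridge leaves as carbon dioxide, `O=[C:3]=[O:6]`. C3 holds on to its carbonyl oxygen, and O6-C3 rises to a double bond. New in the other product, `CC(=O)[c:7]1[cH:11][cH:1][cH:9][c:10](Cl)[cH:2]1`, is a benzene ring of C1, C11, C7, C2, C10 and C9. C1 and C2 are now ring carbons opposite each other, each bearing one hydrogen, and C2 lies between the carbon with the acetyl group and the carbon with the chlorine.

Measured from the reactant at its lowest located minimum, the two barriers share one level, B3LYP-D3(BJ)/def2-SVP in the gas phase, which also gave geometries and harmonic frequencies; in this class one molecule passes through the saddle point.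

A barrier with zero-point energy is the electronic barrier plus the change in the energy that vibrations retain at absolute zero.

The electronic barrier of this step, 17.0 kcal/mol, becomes 15.2 kcal/mol with zero-point energy: the correction amounts to -1.8 kcal/mol.

In the 356 steps counted for this class the median correction is -1.7 kcal/mol, four in five from -1.9 kcal/mol to -1.5 kcal/mol; this step's correction lies inside that range.

With 1.7 kcal/mol taken off, the electronic barrier met the barrier with zero-point energy within 0.2 kcal/mol in at least four of five counted steps; the same serves for a further step of the class.

Here: 17.0 kcal/mol less 1.7 kcal/mol leaves 15.3 kcal/mol, against 15.2 kcal/mol computed: 0.1 kcal/mol apart, inside the margin.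

How often such an estimate holds was counted on some computed cases of the class; for further cases it may hold less often.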